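Drawn with its labels, the step is `C[C@@:4]12[CH:11]=[CH:8][C@@H:1]([C:7](=O)[O:3]1)[CH:6]=[C:9]2C(F)(F)F>>C[c:4]1[cH:11][cH:8][cH:1][cH:6][c:9]1C(F)(F)F.O=[C:7]=[O:3]`. As drawn, from left to right, this step is a retro-Diels-Alder loss of carbon dioxide from the bicyclic adduct of a 2-pyrone and an alkyne. The methyl group sits on C4, a bridgehead carbon that also carries O3 of the ester link, and the trifluoromethyl group sits next door on C9, one end of the C6-C9 double bond. The other bridgehead, C1, bears a single hydrogen and holds C7, the carbonyl carbon of that ester link. Another two-carbon bridge, the C8-C11 double bond, joins the bridgeheads, with C8 on C1 and C11 on C4. Two bonds break: C1-C7 and C4-O3. The ester link leaves as carbon dioxide, in which O3-C7 rises to a double bond and C7 bears its two oxygens. New on the other side is a benzene ring of C1, C6, C9, C4, C11 and C8, in which C1-C8, C1-C6, C4-C11 and C4-C9 gain double-bond character; C4 now bears the methyl group as a ring carbon, and C1 bears its hydrogen. Counted from the reactant at its lowest located minimum: electronic energies, gas phase, geometries from B3LYP-D3(BJ)/def2-SVP throughout. -0.4 kcal/mol: by so much this step's barrier moves from B3LYP/def2-SVP, 12.9 kcal/mol, to B3LYP-D3(BJ)/def2-SVP, 12.5 kcal/mol. Of its class 357 steps are computed alike: for them that move has a median of -0.4 kcal/mol, and eight of ten lie between -0.7 kcal/mol and -0.1 kcal/mol: this step lies inside that span. The barrier at B3LYP-D3(BJ)/def2-SVP of a next step computed alike is estimated by its barrier at B3LYP/def2-SVP with the class's median added, give or take 0.3 kcal/mol: in the class itself that held for eight of ten or more of the steps. Taken as it is, this step's barrier at B3LYP/def2-SVP misses the one at B3LYP-D3(BJ)/def2-SVP by 0.4 kcal/mol; adding the median gives 12.5 kcal/mol and leaves 0.0 kcal/mol: within the allowance. This step is itself among the 357 steps counted.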